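`C=C[C:1]#[N+:5][O-:4].COC(=O)[C:7]1=[CH:9]C(=O)C=CC1=O>>C=C[C:1]1=[N:5][O:4][C@@H:9]2C(=O)C=CC(=O)[C@:7]12C(=O)OC`

`C=C[C:1]#[N+:5][O-:4].O=C1C=CC(=O)[CH:9]=[C:7]1Cl>>C=C[C:1]1=[N:5][O:4][C@H:9]2C(=O)C=CC(=O)[C@@:7]12Cl`

The pair shown is made of two reactions of a single class: from left to right as drawn, a 1,3-dipolar cycloaddition of a nitrile oxide to an alkene each time.

The one change between the two reactions is the group on C7: the methoxycarbonyl member carries a methoxycarbonyl group there, the chloro member a chlorine atom. The left-hand side of each reaction holds two separate molecules. One is common to both members: a nitrile oxide whose carbon C1 bears a vinyl group, with a triple bond C1-N5, a positive formal charge on N5 and a negative formal charge on O4. The other is a six-membered ring with two ketone carbonyl groups and two carbon-carbon double bonds, one of which is C7-C9; C7 bears the varied group and C9 a hydrogen atom. The right-hand side of each reaction holds a single molecule. In both members it has two bonds that the left-hand side lacks, C1-C7 and O4-C9. No bond is broken as drawn. C1-N5 is a double bond on the right-hand side, C7-C9 drops to a single bond, and the formal charges on N5 and O4 are gone. The new bonds close a five-membered ring of C1, N5, O4, C9 and C7, fused to the six-membered ring along C7-C9. The varied group sits directly on C7, an atom whose bonds change: on the left-hand side C7 is a doubly bonded ring carbon, and on the right-hand side it is a ring-fusion carbon also bonded to C1 and C9.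

Two reaction energies within 1.0 kcal/mol of each other are too close to call; otherwise the more negative one is named as the lower; neither the kind of energy nor the medium changes: each number is an electronic reaction energy in the gas phase; reactants and products keep the structures optimised at B3LYP-D3(BJ)/def2-SVP, at whichever level their energy is computed; right-hand side less left-hand side, taken between the separate, relaxed molecules of the two sides: that is either member's reaction energy.

Taken at M06-2X/def2-TZVP, the reaction energy is -37.2 kcal/mol in the methoxycarbonyl member's case and -33.2 kcal/mol in the chloro member's; the difference comes to 4.0 kcal/mol, and the lower value belongs to the methoxycarbonyl member.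

The methoxycarbonyl member has a reaction energy of -42.1 kcal/mol at ωB97M-V/def2-TZVP, the chloro member one of -38.3 kcal/mol; the difference comes to 3.8 kcal/mol, and the lower value belongs to the methoxycarbonyl member.

Subtracting the methoxycarbonyl member's reaction energy from the chloro member's gives the energy of a formal exchange: the chloro member's reaction forwards, the methoxycarbonyl member's backwards.

On going from M06-2X/def2-TZVP to ωB97M-V/def2-TZVP the reaction energy of the methoxycarbonyl member shifts by -4.9 kcal/mol, the one of the chloro member by -5.1 kcal/mol; with its sign, the difference is +4.0 kcal/mol before and +3.8 kcal/mol after the change, 0.2 kcal/mol apart.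

From 961 reactions of this class 865 pairs were formed and counted: this change of level shifts a reaction energy by 4.3 kcal/mol and the difference within a pair by 0.3 kcal/mol, median sizes; in eight pairs out of ten the difference changes by at most 0.7 kcal/mol; ranking is possible at M06-2X/def2-TZVP for 595 pairs: at ωB97M-V/def2-TZVP the ranking comes out the same in 561, opposite in none, too close to call in 34; this pair was itself counted.

If a further pair from the class is to be judged, the difference at ωB97M-V/def2-TZVP can be put equal to the one at M06-2X/def2-TZVP, a rule that is off by 0.7 kcal/mol or less eight times out of ten; the ranking is kept in 561 of 595 ranked pairs; single reaction energies are shifted at least twice as much, 4.3 kcal/mol against 0.3 kcal/mol in the median; the counts compare one setting with the other and give no verdict on either level.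

Held against that rule, this pair's difference changes by 0.2 kcal/mol, within the rule's 0.7 kcal/mol; the ranking is the same both times: the methoxycarbonyl member lies lower at M06-2X/def2-TZVP and at ωB97M-V/def2-TZVP.

How often such an estimate holds was counted on some computed cases of the class; for further cases it may hold less often.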